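`C1CC1[N+:2](=[CH2:1])[O-:6].c1cc([C:4]#[CH:9])co1`

Across four alkynes that add to one partner, which quantity goes along with the barrier as the group on C4 changes?

The bonds change in a ring of five atoms, C1, N2, O6, C4 and C9, drawn here for the 3-furyl member: `C1CC1[N+:2](=[CH2:1])[O-:6].c1cc([C:4]#[CH:9])co1>>c1cc([C:4]2=[CH:9][CH2:1][N:2](C3CC3)[O:6]2)co1`. Two bonds form in it, C1-C9 and O6-C4. C1-N2 drops to a single bond, and C9-C4, a triple bond as drawn in the alkyne, is a double bond in the product.

The partner that brings C1, N2 and O6 is the same throughout: `[CH2:1]=[N+:2]([O-:6])C1CC1`, with a three-membered carbon ring on N2. The other partner varies, and the whole difference sits in its substituent: `[CH:9]#[C:4]c1ccoc1`, `[CH:9]#[C:4]C(F)F`, `[CH:9]#[C:4]CC#N` and `[CH:9]#[C:4]C1OCCO1`, in the order 3-furyl, difluoromethyl, cyanomethyl, 1,3-dioxolan-2-yl. C9 carries a hydrogen in every member. The group stands directly on C4, the carbon that takes up the new bond to O6.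

As drawn, the members fall into three groups by the atom bonded to C4. In the difluoromethyl and 1,3-dioxolan-2-yl members that atom is a carbon bearing one hydrogen and two heteroatoms, fluorine in one and ring oxygen in the other. In the cyanomethyl member it is a carbon bearing two hydrogens and the cyano group. In the 3-furyl member it is a carbon of a five-membered ring, with no hydrogen of its own.

Two questions now stand open: how high is each barrier, and what changes from member to member along with it?

The setting, unless another is named: electronic energy, ωB97M-V/def2-TZVP//B3LYP-D3(BJ)/def2-SVP, the gas phase, with a barrier measured from the complex of the two partners. The calculation arranges the members in rising order of the barrier in electronic energy above the complex of the two partners at ωB97M-V/def2-TZVP//B3LYP-D3(BJ)/def2-SVP in the gas phase: the difluoromethyl member, 15.5 kcal/mol, and the 1,3-dioxolan-2-yl member, 16.1 kcal/mol, about the same; the 3-furyl member, 18.2 kcal/mol, and the cyanomethyl member, 18.7 kcal/mol, about the same. Across the series this amounts to a range of 3.2 kcal/mol between the lowest and the highest value of the barrier in electronic energy above the complex of the two partners at ωB97M-V/def2-TZVP//B3LYP-D3(BJ)/def2-SVP in the gas phase in the series.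

One quantity at a time, then, beginning at the far end of the path. The closed ring of the product is the same in all four, apart from the group on C4. The minima at the ends of the path place the members in rising order of the reaction energy in electronic energy between the minima at the two ends of the path at ωB97M-V/def2-TZVP//B3LYP-D3(BJ)/def2-SVP in the gas phase: the 1,3-dioxolan-2-yl member, -46.0 kcal/mol, and the difluoromethyl member, -45.3 kcal/mol, about the same; the 3-furyl member, -43.1 kcal/mol, and the cyanomethyl member, -43.0 kcal/mol, about the same.

Does the reaction energy go along with the barrier here?

Among the four members, in every pair that differs in both, the lower barrier in electronic energy above the complex of the two partners at ωB97M-V/def2-TZVP//B3LYP-D3(BJ)/def2-SVP in the gas phase goes with the lower reaction energy between the minima at the two ends of the path.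

Now the transition state. The charges are IAO charges and the bond orders are of Wiberg's kind, in the IAO basis, at B3LYP-D3(BJ)/def2-SVP. The transition state is early in all four members.

Which length differs among the members? The bond being made at the substituted carbon is O6-C4, and the optimised structures place the members in rising order of the length of O6-C4 at the transition state: the cyanomethyl member, 2.13 Å, and the 1,3-dioxolan-2-yl member, 2.15 Å, and the difluoromethyl member, 2.15 Å, about the same; the 3-furyl member, 2.25 Å.

How far has each new bond come in bond order? C1-C9 has made 38% of its change in bond order at the transition state of the 3-furyl member, and O6-C4 has made 26% of its change in bond order. C1-C9 has made 37% of its change in bond order at the transition state of the difluoromethyl member, and O6-C4 has made 27% of its change in bond order.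

The charges on the two alkyne carbons come next. C9 bears the hydrogen, and at that atom the computed charges run in rising order of the charge on C9 at the transition state: the 3-furyl member, -0.26 e, and the 1,3-dioxolan-2-yl member, -0.25 e, and the cyanomethyl member, -0.25 e, about the same; the difluoromethyl member, -0.22 e. C4 bears the group that varies, and there the members stand in rising order of the charge on C4 at the transition state: the 1,3-dioxolan-2-yl member, -0.03 e, and the difluoromethyl member, -0.03 e, about the same; the 3-furyl member, 0.01 e, and the cyanomethyl member, 0.02 e, about the same.

Does the charge on C4 at the transition state go along with the barrier?

Among the four members, in every pair that differs in both, the lower barrier in electronic energy above the complex of the two partners at ωB97M-V/def2-TZVP//B3LYP-D3(BJ)/def2-SVP in the gas phase goes with the more negative charge on C4 at the transition state.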